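`C=[C:9]=[O:4].O=[C:5]=[CH:1]Br`

Note to self, on one saddle point and the several numbers that get quoted for it. Start with the drawn molecules. In one partner, C9 is bonded to a methylene end and to O4, with a double bond on each side. In the other, C5 is bonded to an unlabelled oxygen and to C1, again with a double bond on each side, and C1 carries a bromine and a hydrogen. The reaction as drawn: `C=[C:9]=[O:4].O=[C:5]=[CH:1]Br>>C=[C:9]1[O:4][C:5](=O)[C@@H:1]1Br`.

Reading across the arrow, C1-C9 forms and C5-O4 forms. C1-C5 drops to a single bond, and C9-O4 drops to a single bond. The methylene end stays on C9, the unlabelled oxygen stays on C5 as a carbonyl, and the bromine stays on C1. The drawn product has a four-membered ring.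

The step drawn here, read from left to right, is a [2+2] cycloaddition of two ketenes to a 4-alkylidene beta-lactone (the diketene type).

So what is open? How high is the saddle point above the two starting molecules? Does that height change when the geometries are kept and only the method for the energy is swapped? What does a continuum solvent do to it? And where does the step end?

One convention needs pinning down here: unless something else is named, an energy here is an electronic energy at ωB97M-V/def2-TZVP on geometries from B3LYP-D3(BJ)/def2-SVP in the gas phase, and a barrier is counted from the separated molecules. The step has a barrier in electronic energy above the separated molecules at ωB97M-V/def2-TZVP//B3LYP-D3(BJ)/def2-SVP in the gas phase that comes to 20.0 kcal/mol.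

Now keep the geometries and swap the method for the energy alone. Side by side, the barrier in electronic energy above the separated molecules in the gas phase, always with the saddle point and the minima on both sides as optimised at B3LYP-D3(BJ)/def2-SVP, comes to 18.1 kcal/mol at B3LYP-D3(BJ)/def2-SVP, 18.7 kcal/mol at B3LYP-D3(BJ)/def2-TZVP, 21.6 kcal/mol at ωB97X-D/def2-SVP and 20.0 kcal/mol at ωB97M-V/def2-TZVP. Each swap deserves its own line, starting from the method that produced the geometries. On the first swap, going from B3LYP-D3(BJ)/def2-SVP to B3LYP-D3(BJ)/def2-TZVP//B3LYP-D3(BJ)/def2-SVP, in electronic energy in the gas phase, moves the barrier, counted from the separated molecules, by 0.5 kcal/mol, which counts as about the same. On the second swap, going from B3LYP-D3(BJ)/def2-SVP to ωB97X-D/def2-SVP//B3LYP-D3(BJ)/def2-SVP, in electronic energy in the gas phase, raises the barrier, counted from the separated molecules, by 3.4 kcal/mol.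

Last comes the continuum solvent, with two solvents and two models for each. For the first solvent, going from the gas phase to a conductor-like polarizable continuum model of acetonitrile at B3LYP-D3(BJ)/def2-SVP, in electronic energy, lowers the barrier, counted from the separated molecules, by 2.6 kcal/mol. With its other model, going from the gas phase to the SMD (solvation model based on density) continuum model of acetonitrile at B3LYP-D3(BJ)/def2-SVP, in electronic energy, lowers the barrier, counted from the separated molecules, by 3.0 kcal/mol. Turning to the second solvent, going from the gas phase to a conductor-like polarizable continuum model of toluene at B3LYP-D3(BJ)/def2-SVP, in electronic energy, lowers the barrier, counted from the separated molecules, by 1.3 kcal/mol. With its other model, going from the gas phase to the SMD (solvation model based on density) continuum model of toluene at B3LYP-D3(BJ)/def2-SVP, in electronic energy, lowers the barrier, counted from the separated molecules, by 1.5 kcal/mol.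

That leaves the far end of the path, the drawn product. The step shows a -25.9 kcal/mol reaction energy in electronic energy between the minima at the two ends of the path at B3LYP-D3(BJ)/def2-SVP in the gas phase. The step ends with a -26.9 kcal/mol reaction energy in electronic energy between the minima at the two ends of the path at ωB97M-V/def2-TZVP//B3LYP-D3(BJ)/def2-SVP in the gas phase.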